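`[CH2:4]=[CH:1][CH:9]=[CH2:3].CS(=O)(=O)[C:8](C)=[CH2:5]`

Six carbon atoms make up the ring in which the bonds change: C4, C1, C9 and C3 of the diene `C=CC=C`, and C5 and C8 of the alkene `[CH2:5]=[C:8](C)S(C)(=O)=O`. C8 carries a methyl group and the methylsulfonyl group, while C5 is an unsubstituted methylene end. Written with labels, the step is `[CH2:4]=[CH:1][CH:9]=[CH2:3].CS(=O)(=O)[C:8](C)=[CH2:5]>>CS(=O)(=O)[C@@:8]1(C)[CH2:3][CH:9]=[CH:1][CH2:4][CH2:5]1`. Two bonds form: C4-C5 closes at the methylene end, and C3-C8 closes at the substituted carbon. Within the diene, C4-C1 drops to a single bond and C9-C3 drops to a single bond, whereas C1-C9 rises to a double bond. In the alkene, C5-C8 drops to a single bond. The product `C[C@:8]1(S(C)(=O)=O)[CH2:3][CH:9]=[CH:1][CH2:4][CH2:5]1` is a cyclohexene whose quaternary carbon C8 keeps both substituents. The transition state found for this step is endo.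

How high does this saddle point lie, and from which starting point is the height counted? Does the number stay the same when the level or the medium is changed? An energy has a meaning only with its convention: what follows is electronic energy at ωB97M-V/def2-TZVP on geometries from B3LYP-D3(BJ)/def2-SVP in the gas phase wherever nothing else is named, with each barrier counted from the separated molecules. In that convention the calculation gives a barrier in electronic energy above the separated molecules at ωB97M-V/def2-TZVP//B3LYP-D3(BJ)/def2-SVP in the gas phase that comes to 18.2 kcal/mol.

The two partners also form a complex on their way to the saddle point, and this complex is a second starting point. The same saddle point then shows a barrier in electronic energy above the complex of the two partners at ωB97M-V/def2-TZVP//B3LYP-D3(BJ)/def2-SVP in the gas phase that comes to 20.0 kcal/mol.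

Next comes the level of theory, with all geometries kept fixed. Set side by side, keeping the structures of the saddle point and of the minima on both sides as B3LYP-D3(BJ)/def2-SVP gave them, the barrier in electronic energy above the separated molecules in the gas phase is 9.8 kcal/mol at B3LYP-D3(BJ)/def2-SVP, 13.1 kcal/mol at M06-2X/6-31G(d), 8.4 kcal/mol at PBE0-D3(BJ)/def2-SVP, 20.2 kcal/mol at ωB97X-D/def2-TZVP and 18.2 kcal/mol at ωB97M-V/def2-TZVP. Each value can also be read as a shift against the level of the geometries. For one functional, in electronic energy in the gas phase, the change from B3LYP-D3(BJ)/def2-SVP to M06-2X/6-31G(d)//B3LYP-D3(BJ)/def2-SVP raises the barrier, counted from the separated molecules, by 3.3 kcal/mol. In electronic energy in the gas phase, the change from B3LYP-D3(BJ)/def2-SVP to PBE0-D3(BJ)/def2-SVP//B3LYP-D3(BJ)/def2-SVP lowers the barrier, counted from the separated molecules, by 1.4 kcal/mol. With the triple-zeta basis, in electronic energy in the gas phase, the change from B3LYP-D3(BJ)/def2-SVP to ωB97X-D/def2-TZVP//B3LYP-D3(BJ)/def2-SVP raises the barrier, counted from the separated molecules, by 10.4 kcal/mol.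

The medium is the remaining setting. What does a continuum of acetonitrile or of toluene do to the barrier? For acetonitrile, going from the gas phase to a conductor-like polarizable continuum model of acetonitrile at B3LYP-D3(BJ)/def2-SVP, in electronic energy, raises the barrier, counted from the separated molecules, by 1.3 kcal/mol. With the other model of that solvent, going from the gas phase to the SMD (solvation model based on density) continuum model of acetonitrile at B3LYP-D3(BJ)/def2-SVP, in electronic energy, moves the barrier, counted from the separated molecules, by 0.7 kcal/mol, which counts as about the same. For toluene, going from the gas phase to a conductor-like polarizable continuum model of toluene at B3LYP-D3(BJ)/def2-SVP, in electronic energy, moves the barrier, counted from the separated molecules, by 0.8 kcal/mol, which counts as about the same. Going from the gas phase to the SMD (solvation model based on density) continuum model of toluene at B3LYP-D3(BJ)/def2-SVP, in electronic energy, moves the barrier, counted from the separated molecules, by 0.5 kcal/mol, which counts as about the same.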